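`[CH:1]#[N+:8][CH2-:2].C[C:4](C=O)=[CH2:3]>>C[C@@:4]1(C=O)[CH:1]=[N:8][CH2:2][CH2:3]1`

`[CH:1]#[N+:8][CH2-:2].CC(=O)N(C)[C:4](C)=[CH2:3]>>CC(=O)N(C)[C@:4]1(C)[CH:1]=[N:8][CH2:2][CH2:3]1`

The two reactions shown share their class: either one, taken from left to right as drawn, is a 1,3-dipolar cycloaddition of a nitrile ylide to an alkene.

Both reactions start from the same nitrile ylide, a chain of C1, N8 and C2 with a methylene carbon at C2. Its partner in both is an alkene with a bare methylene end at C3 and a methyl group on C4. On the right-hand side of each reaction stands one molecule, a five-membered ring with one carbon-nitrogen double bond. Going round that ring from C4, you meet C1, N8, C2 and C3. Two new bonds make the ring: C1-C4 forms, and C2-C3 forms. Nothing is broken outright. C4-C3 drops to a single bond, the carbon-nitrogen triple bond of the ylide is a double bond on the right-hand side, and the formal charges are gone. One group changes between the two reactions. The formyl member has a formyl group, bonded through its carbon. The acetyl(methyl)amino member has an acetyl(methyl)amino group, bonded through its own nitrogen. On both sides of each reaction, this group sits directly on C4, an atom whose bonds change: on an alkene carbon at the left, on a ring carbon between C1 and C3 at the right.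

The four reaction energies are electronic energies, computed at B3LYP-D3(BJ)/def2-SVP; reaction energies are ranked with their signs, the more negative being the lower, and not ranked at 1.0 kcal/mol or less apart; structures are not part of the comparison: reactants and products are the gas-phase ones in both media; either member's reaction energy is a difference between the separate, relaxed molecules of the two sides: right-hand side less left-hand side.

The formyl member's reaction energy in the gas phase amounts to -64.5 kcal/mol, the acetyl(methyl)amino member's to -64.3 kcal/mol; neither is named as the lower, since 0.2 kcal/mol is too close to call.

The reaction energies in a conductor-like polarizable continuum model of acetonitrile are -63.8 kcal/mol (the formyl member) and -65.3 kcal/mol (the acetyl(methyl)amino member); the difference comes to 1.5 kcal/mol, and the lower value belongs to the acetyl(methyl)amino member.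

The acetyl(methyl)amino member's reaction energy less the formyl member's equals the energy of an exchange on paper, in which the acetyl(methyl)amino member's reaction runs forwards and the formyl member's backwards.

As the medium changes, the formyl member's reaction energy shifts by +0.7 kcal/mol, the acetyl(methyl)amino member's by -1.0 kcal/mol; that takes the difference from +0.2 kcal/mol to -1.5 kcal/mol: a change of 1.7 kcal/mol.

From 315 reactions of this class 328 pairs were formed and counted: one reaction energy shifts by 0.5 kcal/mol and a pair's difference by 0.4 kcal/mol (median sizes); in eight pairs out of ten the difference changes by 0.7 kcal/mol at most; ranking is possible in the gas phase for 225 pairs: in the conductor-like model of acetonitrile the ranking comes out the same in 216, opposite in none, too close to call in 9; this pair was itself counted for the class.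

On a further pair from this class, estimate the difference in the conductor-like model of acetonitrile by the one in the gas phase; eight times out of ten the two lie within 0.7 kcal/mol; in 216 of the 225 ranked pairs the lower member stays the same; for a single reaction energy the median shift is 0.5 kcal/mol: above a difference's 0.4 kcal/mol, yet under twice that; the accuracy of the continuum model is not what these counts test.

Carried over unchanged, this pair's difference would be off by 1.7 kcal/mol, outside the 0.7 kcal/mol allowed; no ranking can be given in the gas phase; in the conductor-like model of acetonitrile the acetyl(methyl)amino member is the lower.

How often such an estimate holds was counted on some computed cases of the class; for further cases it may hold less often.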